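A first look at the structures: `n1nc(-c2ccc(F)cc2F)c2n(C)c(=O)c(N(C)[c:2]3ccc([cH:1][cH:9]3)F)cc2c1.[CH3:4]>>Cn1c(=O)c(cc2cnnc(-c3c(cc(F)cc3)F)c12)N(C)[C:2]1[C@H:9]([CH3:4])[CH:1]C(F)=CC=1`. The forecaster's first thought was that the methyl radical should attack C9 to give a radical spread over the ring. As drawn, the step is an attack of a small carbon radical at a ring carbon of a six-membered aromatic ring. C9-C4 forms as a new bond. C9-C1 and C2-C9 each drop to a single bond in the drawn product.

The forecaster reasoned that the ring should lose its aromatic character. It reasoned that the new carbon-carbon sigma bond should still make the step clearly exothermic. It expected an early, reactant-like transition state. The forming C9-C4 bond should be long at such a transition state. The methyl radical was thought to be small and roughly neutral, so polar effects should be modest. The forecaster reasoned that the stability of the developing radical should be the main influence. Attack at C9 should place spin on C2, on C1 and on the ring carbon para to C9. The forecaster reasoned that the neighbouring amino nitrogen and its electron-poor ring could help delocalize spin on C2. That help should bring the barrier slightly under that of plain benzene. The fluorine should have little effect from a nodal position. The tertiary amino group next to C9 should oppose the approach of the radical, but the forecaster judged that penalty to be small. The forecaster assumed that the group could twist. The large substrate should also add some attraction at the transition state. The forecaster concluded that these effects should partly offset one another, and it settled on one barrier and one length for C9-C4.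

The scale is gas-phase electronic energy, from the isolated molecules. The source of the energies and structures is OrbMol v2 (a neural network potential).

The energy balance of the step is a -19.9 kcal/mol reaction energy between the separate, relaxed molecules of the two sides. The step faces a barrier that comes to 7.1 kcal/mol. The blind forecast of 7.0 kcal/mol for the barrier ended up 0.1 kcal/mol too low. The path was traced from one starting conformer.

The two ring bonds at C9 come next. In the reactant the ring has C9-C1 of length 1.38 Å in the path's first minimum and a C2-C9 distance of 1.40 Å at the reactant end. The transition state shows C9-C1 of length 1.41 Å at the saddle point and a C2-C9 distance of 1.42 Å at the transition state. The product has C9-C1 at 1.50 Å at the path's product end and a C2-C9 distance of 1.51 Å in the path's last minimum, along with C9-C4 at 1.54 Å at the path's end. The new bond remains as the final question. The saddle point has C9-C4 of length 2.20 Å at the saddle point. The forecast of 2.30 Å for C9-C4 proved 0.10 Å too long. The potential imitates ωB97M-V with def2-TZVPD. The energy of the separated reactants was raised by four tenths of a kcal/mol, to agree with DFT on related steps.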